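A: The forecaster could see the structures, the bonds that change, the level, the medium and what was asked; it could see no number from the calculation.

B: Put the step on the table.

A: The drawn step is `CCO/[C:4]([CH3:1])=[CH:5]/[C:9](C)=[O:8]>>CCO[C:4](=[CH2:1])/[CH:5]=[C:9](/C)[OH:8]`.

B: How do you read it?

A: The step drawn here, read from left to right, is a [1,5] sigmatropic shift of hydrogen from a methyl group, cis to the carbonyl group, to the oxygen of an enone or enal, giving a dienol.

A: On the left H1 sits on C1, the methyl carbon attached to C4, and C4 also carries the ethoxy group. C4 is double-bonded to C5, and C5 is joined to C9, which bears the carbonyl oxygen O8 and a methyl group.

B: And which bonds change?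

A: H1-C1 breaks and H1-O8 forms in the same step. C1-C4 rises to a double bond and C5-C9 rises to a double bond, while C4-C5 drops to a single bond and C9-O8 drops to a single bond.

B: What did the forecaster make of the height?

A: The forecaster mistakenly held that the bond from C1 to H1 had no acidifying neighbour, though the conjugated enone acidifies this allylic position, and from that premise reasoned that the bond would have to be stretched far before O8 could take H1. It expected the ethoxy group on C4 to help a little. It judged oxygen a better terminus than carbon, so it expected a barrier below that of an all-carbon shift.

B: And the shape of the saddle point?

A: The forecaster reasoned that the product would give up the carbonyl stabilisation and the conjugated enone arrangement. It concluded that the step would run uphill by a fair margin. An uphill step should have its transition state displaced toward the product. The forecaster expected the breaking bond to be stretched well past its normal length and the forming bond to be already fairly short. It pictured a late transition state with H1 closer to O8 than to C1.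

B: So what does the calculation give for the height?

A: For the energies, what follows is electronic energy at ωB97M-V/def2-TZVP on geometries from B3LYP-D3(BJ)/def2-SVP in the gas phase, with each barrier counted from the reactant at its lowest located minimum, wherever nothing else is named. With the saddle point and the minima on both sides kept as optimised at B3LYP-D3(BJ)/def2-SVP, the barrier in electronic energy above the reactant at its lowest located minimum in the gas phase comes to 28.0 kcal/mol at B3LYP-D3(BJ)/def2-SVP, 32.5 kcal/mol at B3LYP/6-31G(d), 29.2 kcal/mol at B3LYP-D3(BJ)/def2-TZVP, 30.8 kcal/mol at ωB97X-D/def2-TZVP and 30.7 kcal/mol at ωB97M-V/def2-TZVP. The blind forecast of 33.0 kcal/mol for the barrier in electronic energy above the reactant at its lowest located minimum at ωB97M-V/def2-TZVP//B3LYP-D3(BJ)/def2-SVP in the gas phase proved 2.3 kcal/mol too high.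

B: Does a continuum medium move that barrier?

A: The barrier, counted from the reactant at its lowest located minimum, moves by 0.6 kcal/mol on the way from the gas phase into the SMD (solvation model based on density) continuum model of toluene, at B3LYP-D3(BJ)/def2-SVP, in electronic energy: the two values count as about the same. Likewise, the barrier, counted from the reactant at its lowest located minimum, moves by 0.7 kcal/mol on the way from the gas phase into the SMD (solvation model based on density) continuum model of acetonitrile, at B3LYP-D3(BJ)/def2-SVP, in electronic energy: the two values count as about the same.

B: And the energy of the whole step?

A: The step comes with a reaction energy of 10.1 kcal/mol between the reactant and the product, each at its lowest located minimum, in electronic energy at ωB97M-V/def2-TZVP//B3LYP-D3(BJ)/def2-SVP in the gas phase.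

B: Now the saddle point itself. What identifies it?

A: The optimised structure has a single imaginary frequency of 1615i cm-1. Of the stretching of the two forming and breaking bonds in the imaginary mode, H1-O8 makes up 52%.

B: Take the bond that breaks.

A: The path opens with H1-C1 measuring 1.10 Å at the reactant end of the path. The saddle point has H1-C1 measuring 1.43 Å at the transition state. The forecast of 1.42 Å for H1-C1 proved 0.01 Å too short, which counts as a hit.

B: And the bond that forms?

A: The same structure has H1-O8 measuring 1.22 Å. The forecast of 1.22 Å for H1-O8 proved exactly right, which counts as a hit. The path ends with H1-O8 measuring 0.98 Å at the product end of the path.

B: What of the rest of the chain, and the charges?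

A: The bond orders are of Wiberg's kind, in the IAO basis and the charges are IAO charges, at B3LYP-D3(BJ)/def2-SVP. The saddle point shows C1-C4 with a bond order of 1.33 at the transition state and C5-C9 with a bond order of 1.41. Beside them stand C4-C5 with a bond order of 1.28 and C9-O8 with a bond order of 1.38. The migrating hydrogen has H1-O8 with a bond order of 0.44 and H1-C1 with a bond order of 0.41. The calculation places 0.16 e on H1 at the reactant end of the path and 0.27 e on H1 at the transition state. For the methyl carbon the pair is -0.40 e on C1 at the reactant end of the path and -0.50 e on C1 at the transition state. The carbonyl oxygen carries -0.45 e on O8 at the reactant end of the path and -0.45 e on O8 at the transition state.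

B: How far has the transfer come, and what does the path look like?

A: H1-O8 stands at 55% of its change in bond order, and H1-C1 stands at 58% of its change in bond order. The two forming and breaking bonds have made 56% of their change in bond order on average, with a synchronicity of 0.97 at the transition state. At the transition state, H1-C1 and H1-O8 are about equally far along, and the path has a single stage. The blind forecast that the transition state would be late does not hold: the saddle point is central.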